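`Clc1ccc([C:2]#[N+:4][S-:1])cc1.CC[C:9]#[CH:6]>>CC[c:9]1[c:2](-c2ccc(Cl)cc2)[n:4][s:1][cH:6]1`

`Clc1ccc([C:2]#[N+:4][S-:1])cc1.c1coc([C:9]#[CH:6])n1>>Clc1ccc(-[c:2]2[n:4][s:1][cH:6][c:9]2-c2ncco2)cc1`

One class holds both reactions shown: taken from left to right as drawn, either one is a 1,3-dipolar cycloaddition of a nitrile sulfide to an alkyne.

The single change between the two reactions is the group on the alkyne: an ethyl group in the ethyl member, an oxazol-2-yl group in the oxazol-2-yl member. The left-hand side of each reaction holds two molecules. One is the nitrile sulfide, common to both members, a chain of C2, N4 and S1 with a chlorophenyl ring on C2, a triple bond between C2 and N4, a formal positive charge on N4 and a formal negative charge on S1. The other is a terminal alkyne with a triple bond between C9 and C6 and a hydrogen on C6. The right-hand side holds one molecule, with a five-membered ring of one sulfur, one nitrogen and three carbons. Round that ring the atoms run S1, N4, C2, C9, C6. The right-hand side has two bonds that the left-hand side lacks, C2-C9 and S1-C6. No bond is gone outright: C2-N4 and C9-C6, triple on the left-hand side, are ring bonds on the right-hand side, and the formal charges on N4 and S1 are gone. The changed group is bonded directly to C9 on both sides, so it sits on an atom whose bonds change. In the ring on the right-hand side, that atom stands between C2 and C6.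

The structures of reactants and products were optimised once, at B3LYP-D3(BJ)/def2-SVP, and their harmonic frequencies come from that level too; for both members the reaction energy is taken between the separate, relaxed molecules of the two sides, right-hand side less left-hand side; what is compared throughout is the reaction energy at B3LYP-D3(BJ)/def2-SVP in the gas phase; two reaction energies within 1.0 kcal/mol of each other are too close to call; otherwise the more negative one is named as the lower; zero-point correction means adding, for each molecule, the energy that its harmonic vibrations keep at absolute zero.

Taken in electronic energy, the reaction energy is -77.6 kcal/mol in the ethyl member's case and -81.4 kcal/mol in the oxazol-2-yl member's, so that the oxazol-2-yl member lies 3.8 kcal/mol lower.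

For the reaction energy in the zero-point-corrected energy the calculation returns -73.3 kcal/mol for the ethyl member and -77.5 kcal/mol for the oxazol-2-yl member; the oxazol-2-yl member's reaction energy is the lower of the two, by 4.2 kcal/mol.

The oxazol-2-yl member's reaction energy less the ethyl member's equals the energy of an exchange on paper, in which the oxazol-2-yl member's reaction runs forwards and the ethyl member's backwards.

The ethyl member's reaction energy shifts by +4.3 kcal/mol between electronic energy and the zero-point-corrected energy; the oxazol-2-yl member's shifts by +3.9 kcal/mol; the difference was -3.8 kcal/mol and becomes -4.2 kcal/mol: a change of 0.4 kcal/mol.

For this class the count runs over 363 pairs, which draw on 281 reactions: the median shift of a reaction energy is 4.0 kcal/mol in size, the median change of a difference 0.1 kcal/mol; eight in ten differences change by 0.3 kcal/mol or less; for the 186 pairs that can be ranked in electronic energy, the ranking in the zero-point-corrected energy is the same in 178, reversed in none and too close to call in 8; this pair was itself counted.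

On a further pair from this class, no correction is applied: the difference in electronic energy is taken over in the zero-point-corrected energy, and eight times out of ten that misses by 0.3 kcal/mol or less; the ranking is kept in 178 of 186 ranked pairs; single reaction energies are shifted at least twice as much, 4.0 kcal/mol against 0.1 kcal/mol in the median; agreement between the two settings is counted; the accuracy of the harmonic treatment is a separate matter.

This pair's own difference changes by 0.4 kcal/mol between the two settings, outside the rule's 0.3 kcal/mol; the ranking is the same both times: the oxazol-2-yl member lies lower in electronic energy and in the zero-point-corrected energy.

How often such an estimate holds was counted on some computed cases of the class; for further cases it may hold less often.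

On the same geometries the more reliable ωB97M-V/def2-TZVP gives electronic reaction energies of -84.7 kcal/mol for the ethyl member and -89.4 kcal/mol for the oxazol-2-yl member.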